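`CC(C)(c1ccc(Br)cc1)[C:3]#[CH:4].Cl[B:1](Cl)[Cl:6]`

Which bonds have to be made and broken among C3, C4, B1 and Cl6 in `CC(C)(c1ccc(Br)cc1)[C:3]#[CH:4].Cl[B:1](Cl)[Cl:6]>>CC(C)(c1ccc(Br)cc1)/[C:3](=[CH:4]/[B:1](Cl)Cl)[Cl:6]`?

As drawn, from left to right, this step is a haloboration of an alkyne, boron and the halogen adding to one side over four centres.

Two bonds form and one breaks. C4-B1 forms, C3-Cl6 forms and B1-Cl6 breaks. C4-C3 starts as the triple bond of the alkyne and drops to a double bond.

What sits at the two carbon atoms in the alkyne? This molecule is a terminal alkyne. C4 is its end carbon and bears one hydrogen. C3 is the inner carbon and bears no hydrogen; its other neighbour is a quaternary carbon, which carries two methyl groups and a benzene ring. That ring has a bromine atom in the para position to the quaternary carbon.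

What sits at boron in the second molecule? B1 bears three chlorine atoms and nothing else, and Cl6 is one of the three. The boron atom has three bonds in this molecule, all of them to halogen.

Which alkyne carbon takes boron, and which takes chlorine? The drawing places boron on the terminal carbon and chlorine on the inner one. In the product, C4 bears its hydrogen and B1, C3 bears Cl6 and the quaternary carbon, and B1 bears two chlorine atoms. As drawn, B1 and Cl6 stand on the same side of the double bond.

Harmonic frequencies, geometries and energies all come from B3LYP-D3(BJ)/def2-SVP; ideal gases, 1 atm each, 298.15 K; both barriers are heights above the separated molecules; throughout this class two molecules meet at the saddle point.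

The Gibbs free energy of activation is the electronic barrier plus the changes in zero-point energy and thermal enthalpy, plus the entropy term, which is minus the temperature times the change in entropy.

In free energy the barrier of this step reads 18.2 kcal/mol, in electronic energy 5.5 kcal/mol: they differ by the correction, +12.7 kcal/mol.

Two molecules become one unit at the saddle point, so free motion turns into vibration: the entropy term alone comes to +12.5 kcal/mol.

87 steps of the class are counted: their median correction is +12.6 kcal/mol, and four of five run from +11.2 kcal/mol to +13.9 kcal/mol; this step's correction lies inside that range.

For a further step of the class: its electronic barrier plus 12.6 kcal/mol, margin 1.4 kcal/mol: enough in at least four of five counted steps.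

Here: 18.1 kcal/mol by the sum, 18.2 kcal/mol by the calculation: 0.1 kcal/mol apart, inside the margin.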